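`[H]/N=[C:6](\N)[O:9][CH:1]=[C:8](C)C`

Question: for the shift of the amidine carbon C6 from O9 to C8 in `[H]/N=[C:6](\N)[O:9][CH:1]=[C:8](C)C`, how high is the barrier, how long are the two changing bonds at the saddle point, and where along the path does the saddle point lie?

The forecaster could see the two drawn structures, the list of bonds that change, and the method and medium that were asked for. It could see no energy, no distance and no charge from the calculation. The structures say this much. In the starting material C6 carries an imine nitrogen, an amino nitrogen and O9. O9 is bonded to C1, and C1 is doubly bonded to C8, which bears two methyl groups. In the product `[H]/N=[C:6](\N)[C:8](C)(C)[CH:1]=[O:9]` C6 is attached to C8, and C1 and O9 make up an aldehyde group. The bond C6-O9 breaks and the bond C6-C8 forms. As drawn, C1-O9 rises to a double bond and C8-C1 drops to a single bond. The reacting atoms are C6, O9, C1 and C8, a ring of four atoms at the transition state.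

On the barrier, the forecaster reasoned that a rearrangement through four centres should be costly. It thought that the two nitrogen atoms on C6 would spread the positive character that was expected to develop there as the carbon-oxygen bond stretches. The forecaster pictured the departing oxygen as carrying negative charge shared toward C8, the atom that would attack C6. It reasoned that such a separation of charge should bring the cost down from what a purely four-centre shift would need. The two methyl groups on C8 were expected to help the attacking carbon and also to add a cost at the new bond. The forecaster concluded that the two influences would partly cancel.

On the geometry, the forecaster expected the breaking bond to be stretched beyond a single bond but still intact. It expected the forming bond to remain long, since it thought that a carbon-carbon bond should close after the polar carbon-oxygen bond has given way. On the position, the forecaster reasoned that the energy release it assumed would be offset by the demand of the four-centre arrangement for both bonds to be in mid-change, and it guessed a central transition state.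

Now the calculation, geometry ahead of energy. The breaking bond starts with C6-O9 at 1.36 Å at the reactant end of the path, and the optimised saddle point has C6-O9 at 1.90 Å at the transition state. On that distance, the forecast of 2.00 Å for C6-O9 came out 0.10 Å too long, which counts as a hit. The other bond ends as C6-C8 at 1.54 Å at the product end of the path, and at the top of the path the structure shows C6-C8 at 2.49 Å at the transition state. The forecast of 2.25 Å for C6-C8 came out 0.24 Å too short.

How far has each bond come? A word on definitions is needed: charges are IAO charges and bond orders are Wiberg bond orders in the IAO basis, at B3LYP-D3(BJ)/def2-SVP. By this measure C6-O9 has made 73% of its change in bond order at the transition state, while C6-C8 has made 10% of its change in bond order. The underlying values are a bond order of 0.28 for C6-O9 and a bond order of 0.11 for C6-C8. As for the sequence, along the path C6-O9 changes before C6-C8, and the path runs in one stage. Over both bonds, the two forming and breaking bonds have made 42% of their change in bond order on average at the transition state. Concerning where the saddle point lies: the blind forecast that the transition state would be central holds: this is a central transition state.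

The charges can be followed atom by atom. For the oxygen the analysis has O9 with a charge of -0.32 e at the reactant end of the path and then O9 with a charge of -0.55 e at the transition state. For the migrating carbon it has C6 with a charge of 0.44 e at the reactant end of the path and C6 with a charge of 0.40 e at the transition state.

The energies remain, and their convention comes with them: energies are given in electronic energy at ωB97M-V/def2-TZVP//B3LYP-D3(BJ)/def2-SVP in the gas phase, unless something else is named, and a barrier is counted from the minimum at the reactant end of the path. Between the two ends the calculation finds a reaction energy of -6.3 kcal/mol in electronic energy between the minima at the two ends of the path at ωB97M-V/def2-TZVP//B3LYP-D3(BJ)/def2-SVP in the gas phase. The climb to the four-membered saddle point comes out as a 76.3 kcal/mol barrier in electronic energy above the minimum at the reactant end of the path at ωB97M-V/def2-TZVP//B3LYP-D3(BJ)/def2-SVP in the gas phase. Set against this, the blind forecast of 38.0 kcal/mol for the barrier in electronic energy above the minimum at the reactant end of the path at ωB97M-V/def2-TZVP//B3LYP-D3(BJ)/def2-SVP in the gas phase came out 38.3 kcal/mol too low.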